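The groups around the reacting atoms can be read straight off the drawing: `CC(=O)OC[C@:1]1(C(F)(F)F)[CH2:9][C:7](=O)[O:6]1>>CC(=O)OC[C:1](C(F)(F)F)=[O:6].O=[C:7]=[CH2:9]`. The step drawn here, read from left to right, is a [2+2] cycloreversion of a beta-lactone to a ketene and a carbonyl compound.

The reactant, `CC(=O)OC[C@:1]1(C(F)(F)F)[CH2:9][C:7](=O)[O:6]1`, holds a four-membered ring of C1, C9, C7 and O6. C1 is a stereocentre and carries no hydrogen. Besides its ring bonds to C9 and O6, it bears a trifluoromethyl group and a methylene arm that ends in an acetate ester. C9 is a ring methylene with two hydrogens, and it stands between C1 and C7. C7 is the carbonyl carbon of the lactone: it holds an oxygen outside the ring by a double bond and is tied to O6 by a single bond. O6 is the ring oxygen and links C7 to C1. The trifluoromethyl group and the ester arm keep all their own bonds as drawn.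

Two ring bonds break, C9-C1 and O6-C7. They lie on opposite sides of the ring, so the ring comes apart into two molecules. C9-C7 rises to a double bond, and C1-O6 rises to a double bond. In the ketone `CC(=O)OC[C:1](=[O:6])C(F)(F)F`, C1 has lost its stereocentre and now bears O6 as a carbonyl oxygen, next to the trifluoromethyl group and the ester arm. In the ketene `[CH2:9]=[C:7]=O`, C7 carries two double bonds, one to its own oxygen and one to C9.

Counted from the reactant at its lowest located minimum: electronic energies, gas phase, geometries from B3LYP-D3(BJ)/def2-SVP throughout. 54.0 kcal/mol at M06-2X/def2-TZVP, 54.3 kcal/mol at ωB97M-V/def2-TZVP: this step's barrier moves by +0.3 kcal/mol between the two. Over 161 steps of the class, computed alike, that change has a median of +0.7 kcal/mol; its middle eight tenths run from +0.1 kcal/mol to +1.6 kcal/mol: this step lies inside that span. In eight of ten or more of these steps the class's median, added to the barrier at M06-2X/def2-TZVP, gave the barrier at ωB97M-V/def2-TZVP to within 0.9 kcal/mol: on a next step of the class computed alike allow for that much. Tried on this step: 54.7 kcal/mol expected, 54.3 kcal/mol found at ωB97M-V/def2-TZVP: off by 0.4 kcal/mol, inside the allowance.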